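I start with what is drawn: `CO[C:4](=[CH2:3])[O:6][CH2:9][C:5](c1ccc(C#N)cc1)=[CH2:2]>>CO[C:4]([CH2:3][CH2:2][C:5](c1ccc(C#N)cc1)=[CH2:9])=[O:6]`. A methoxy group sits on C4. C4 also holds O6 and the methylene end C3. O6 is bonded to the methylene carbon C9. C9 is joined to C5, and C5 bears the methylene end C2 and a benzene ring with a cyano group in the para position.

As drawn, from left to right, this step is a Claisen-type [3,3]-sigmatropic rearrangement of an allyl vinyl or allyl aryl ether, sulfide or amine.

I commit to the bond changes. C3-C2 forms. O6-C9 breaks. C4-O6 rises to a double bond, and C9-C5 rises to a double bond. C3-C4 drops to a single bond, and C5-C2 drops to a single bond. The product carries an ester group at C4 and keeps the ring on C5. The reacting atoms make a ring of six atoms, and at the transition state that ring is a boat.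

How high is the climb? The forecaster reasoned that the methoxy group would make the vinyl end electron rich and would ease the shift. The forecaster judged that a boat should suffer eclipsing and should lie above the corresponding chair. It reasoned that the aryl group on C5 would worsen that penalty. It concluded that the penalty should come on top of an eased chair barrier.

And the energy of the whole step? The forecaster expected a clear release of energy. It argued that a much stronger carbon-oxygen double bond would replace a carbon-carbon double bond.

Now I need numbers, and I fix the frame. The level is ωB97M-V/def2-TZVP//B3LYP-D3(BJ)/def2-SVP in the gas phase, the energies are given in electronic energy and a barrier is counted from the reactant at its lowest located minimum, unless something else is named. I take the bare electronic energy as my start. The calculation gives a barrier of 26.7 kcal/mol above the reactant at its lowest located minimum, in electronic energy at ωB97M-V/def2-TZVP//B3LYP-D3(BJ)/def2-SVP in the gas phase. For the height of the climb, the blind forecast of 29.0 kcal/mol for the barrier in electronic energy above the reactant at its lowest located minimum at ωB97M-V/def2-TZVP//B3LYP-D3(BJ)/def2-SVP in the gas phase lies 2.3 kcal/mol over the calculated value.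

I go one term at a time. With zero-point energy I write a barrier of 25.7 kcal/mol above the reactant at its lowest located minimum, in electronic energy with zero-point energy at ωB97M-V/def2-TZVP//B3LYP-D3(BJ)/def2-SVP in the gas phase. Enthalpy comes next, and I note a barrier of 25.4 kcal/mol above the reactant at its lowest located minimum, in enthalpy at ωB97M-V/def2-TZVP//B3LYP-D3(BJ)/def2-SVP in the gas phase. Then free energy: the harmonic treatment leaves me with a barrier of 26.9 kcal/mol above the reactant at its lowest located minimum, in free energy (harmonic, 1 atm) at ωB97M-V/def2-TZVP//B3LYP-D3(BJ)/def2-SVP in the gas phase.

The low modes need a word. The treatment after Grimme gives each vibration an entropy between that of a harmonic oscillator and that of a free rotor, closer to the rotor the softer the vibration, while zero-point energy and enthalpy stay harmonic. With that treatment I have a barrier of 26.3 kcal/mol above the reactant at its lowest located minimum, in free energy (low modes after Grimme, 1 atm) at ωB97M-V/def2-TZVP//B3LYP-D3(BJ)/def2-SVP in the gas phase.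

The standard state is the remaining switch. The harmonic route now gives a barrier of 26.9 kcal/mol above the reactant at its lowest located minimum, in free energy (harmonic, 1 M) at ωB97M-V/def2-TZVP//B3LYP-D3(BJ)/def2-SVP in the gas phase. The route after Grimme gives a barrier of 26.3 kcal/mol above the reactant at its lowest located minimum, in free energy (low modes after Grimme, 1 M) at ωB97M-V/def2-TZVP//B3LYP-D3(BJ)/def2-SVP in the gas phase.

Now I turn to where the step leads. The path delivers a reaction energy that comes to -37.4 kcal/mol between the minima at the two ends of the path, in electronic energy at ωB97M-V/def2-TZVP//B3LYP-D3(BJ)/def2-SVP in the gas phase. I also record a reaction energy that comes to -37.1 kcal/mol between the minima at the two ends of the path, in electronic energy at B3LYP-D3(BJ)/def2-SVP in the gas phase. The step closes with a reaction energy that comes to -37.2 kcal/mol between the reactant and the product, each at its lowest located minimum, in electronic energy at ωB97M-V/def2-TZVP//B3LYP-D3(BJ)/def2-SVP in the gas phase. The blind forecast of -24.0 kcal/mol for the reaction energy in electronic energy between the reactant and the product, each at its lowest located minimum at ωB97M-V/def2-TZVP//B3LYP-D3(BJ)/def2-SVP in the gas phase lies 13.2 kcal/mol over the calculated value.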